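`Clc1cccc(/[CH:7]=[S+:8]/[O-:4])c1.CS[C:2]#[C:1]C`

Five atoms make the ring I have to follow: C7, S8, O4, C1 and C2. Three of them sit in one partner, two in the other. The reaction as drawn is `Clc1cccc(/[CH:7]=[S+:8]/[O-:4])c1.CS[C:2]#[C:1]C>>CS[C:2]1=[C:1](C)[O:4][S:8][C@@H:7]1c1cccc(Cl)c1`.

As drawn, from left to right, this step is a 1,3-dipolar cycloaddition of a sulfine (a thiocarbonyl oxide) to an alkyne.

I read the left side. C7 carries one hydrogen and a benzene ring with a chlorine on it. C7 is drawn double to S8. S8 bears the formal positive charge. O4 is bonded to S8 and bears the formal negative charge. Now the other partner. C2 carries a sulfur with a methyl group on it. C1 carries a methyl group of its own. C2 and C1 are joined by a triple bond.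

I read the right side. C7 is bonded to C2, to S8 and to its benzene ring. O4 is bonded to C1 and to S8. The new ring has five members, and both formal charges are gone. C2 keeps its sulfur, and C1 keeps its methyl group.

That fixes the drawn changes. Two bonds form: C7-C2 and O4-C1. C7-S8 drops to a single bond. C2-C1 is drawn triple on the left and double on the right.

Now I need numbers, and I settle their terms. Unless something else is named, an energy here is an electronic energy at B3LYP-D3(BJ)/def2-SVP in the gas phase, and a barrier is counted from the complex of the two partners. Bond orders are Wiberg bond orders in the IAO basis.

I start with the two pairs of atoms that have to meet. How far apart are C7 and C2, and O4 and C1, at the opening of the stretch? At 3% of the stretch of the path in which the bonds change the electronic energy at B3LYP-D3(BJ)/def2-SVP in the gas phase is 9.6 kcal/mol above the complex of the two partners, with C7-C2 at 2.65 Å (bond order 0.06), O4-C1 at 2.54 Å (0.06).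

Next I want the saddle point. Where does the transition state lie? The transition state lies at 34% of the stretch of the path in which the bonds change. How high does it stand? The calculation finds a barrier of 16.4 kcal/mol in electronic energy above the complex of the two partners at B3LYP-D3(BJ)/def2-SVP in the gas phase. Beside it I set a barrier of 22.8 kcal/mol in electronic energy above the complex of the two partners at ωB97M-V/def2-TZVP//B3LYP-D3(BJ)/def2-SVP in the gas phase. How far have the bond changes come at that point? Judged by how far the bond changes have come at the transition state, 29% on average (under 40% early, over 60% late), the transition state is early; the per cent of the stretch says where it lies on the way, which is another measure. The path runs in one stage.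

I stay with C7-C2 and O4-C1 and pick a point on the product side of the transition state. At 77% of the stretch of the path in which the bonds change the electronic energy at B3LYP-D3(BJ)/def2-SVP in the gas phase is 25.2 kcal/mol below the complex of the two partners, with C7-C2 at 1.70 Å (bond order 0.90), O4-C1 at 1.52 Å (0.91). The point at 77% of that stretch is not the path's end: its energy stands 29.4 kcal/mol above the minimum at the product end of the path. The step as a whole has a reaction energy of -54.6 kcal/mol in electronic energy between the minima at the two ends of the path at B3LYP-D3(BJ)/def2-SVP in the gas phase. The def2-SVP basis is too small for the bonds of oxidised sulfur. B3LYP-D3(BJ)/def2-SVP puts this step's reaction energy too low: on the same geometries ωB97M-V/def2-TZVP gives -48.3 kcal/mol.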